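How far along its path does the saddle point of this step lie, and does this step go with its class?

Let us begin with the groups that the drawing puts on and beside the reacting atoms, in this reaction: `CC(=O)N(C)[C:11]1=[CH:7][C@@H:6]2[CH2:9][CH2:4][C@H:1]1[C:2](C#N)=[C:10]2C#N>>CC(=O)N(C)[c:11]1[cH:7][cH:6][c:10](C#N)[c:2](C#N)[cH:1]1.[CH2:9]=[CH2:4]`. The step drawn here, read from left to right, is a retro-Diels-Alder loss of an alkene from a bicyclooctadiene to an arene.

Take the reactant atom by atom. C1 and C6 are the two bridgehead carbons, and each carries one hydrogen and no other substituent. Three bridges join them. One bridge is made of C11 and C7, linked by a double bond. C11 bears a nitrogen atom, and that nitrogen carries a methyl group and an acetyl group. C7 bears only a hydrogen. C11 stands directly on C1, and C7 stands directly on C6. A second bridge is made of C2 and C10, also linked by a double bond, and each of these two carbons bears a cyano group. C2 stands on C1, and C10 stands on C6. The third bridge is made of C9 and C4, two methylene carbons joined by a single bond, with C9 on C6 and C4 on C1.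

The two bridgeheads therefore have different neighbours as drawn. C1 lies next to the carbon with the nitrogen group and next to a carbon with a cyano group. C6 lies next to C7, which has only its hydrogen, and next to the other carbon with a cyano group.

Now the bonds. C6-C9 breaks and C1-C4 breaks, and these two bonds are what tie the third bridge to the bridgeheads. The drawing shows no bond forming between atoms that were apart. C4-C9 rises to a double bond. The two methylene carbons leave as ethene, `C=C`.

The other six carbons, C1, C2, C10, C6, C7 and C11, make up a six-membered ring in the reactant, and they stay as the ring of the arene `CC(=O)N(C)[c:11]1[cH:7][cH:6][c:10](C#N)[c:2](C#N)[cH:1]1`. In that arene C6-C7, C6-C10, C11-C1 and C1-C2 gain double-bond character, and the drawn double bonds C7-C11 and C2-C10 become ring bonds of the arene. C1 and C6 each keep their hydrogen. The two cyano groups stand on the neighbouring carbons C2 and C10, and C1 lies between C2 and C11, the carbon with the nitrogen group.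

How far a bond has come means the share that it has made of its change in Wiberg bond order between the path's two ends; energies are electronic, at B3LYP-D3(BJ)/def2-SVP, in the gas phase, counted from the minimum at the reactant end of the path. 29.3 kcal/mol is the barrier, -2.0 kcal/mol the reaction energy. At the saddle point C6-C9 measures 2.11 Å (bond order 0.46) and C1-C4 measures 2.11 Å (bond order 0.46). 52%: so far, on the mean, the two breaking bonds have come at the saddle point; over 43 steps of the class, computed alike, the median is 50%, and the middle eight tenths run from 49% to 50%: this step lies over the upper end of that span. Cut in two at their median reaction energy, -10.3 kcal/mol, these steps stand so: the more downhill half has its saddle points at a median of 49%, the other half at 50%: within a point of each other: in this class the two halves do not part; this step is of the less downhill half. Three classes computed alike, in the order of their median reaction energies, each with that median and with the median of how far the bonds have come at its saddle points: an intramolecular Diels-Alder reaction, 166 steps: -36.3 kcal/mol, 35%; this step's class, 43 steps: -10.3 kcal/mol, 50%; a [2+2] cycloreversion of a beta-lactam to an alkene and an isocyanate, 34 steps: +13.8 kcal/mol, 66%. A next step of this step's class has one point to allow for around the class's median: eight of ten or more of its steps keep within that. With the geometries unchanged, a better level, ωB97M-V/def2-TZVP, gives this step a barrier of 35.2 kcal/mol and a reaction energy of +2.0 kcal/mol. Whether the step is uphill or downhill therefore depends on the level. At ωB97M-V/def2-TZVP the median reaction energy for this step's class would be about -5 kcal/mol in place of -10.3 kcal/mol.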